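`F[C@@H:1]1[CH:5]=[CH:8][O:2]1`

Which bonds have to be made and broken among C1, C5, C8 and O2 in `F[C@@H:1]1[CH:5]=[CH:8][O:2]1>>F/[CH:1]=[CH:5]/[CH:8]=[O:2]`?

As drawn, from left to right, this step is a four-electron ring opening of a 2H-oxete.

What are the two molecules? On the left stands a four-membered ring of C1, C5, C8 and O2, with a double bond between C5 and C8. On the right stands an open chain, an unsaturated aldehyde with C8 as its carbonyl carbon and C1 at the other end.

Which bond is gone? O2-C1 breaks, and the ring opens there. No new connection forms between two atoms.

Which double bonds are new, and which is lost? C5-C1 rises to a double bond, and O2-C8 rises to a double bond. C8-C5 drops to a single bond.

What sits at the reacting atoms? Fluorine and one hydrogen sit on C1, which is drawn as a stereocentre on the left. On the right C1 is an alkene carbon, and the new double bond is drawn trans, with the fluorine and C8 on opposite sides of C5-C1.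

The class is one in which one molecule becomes another; a single level serves throughout, B3LYP-D3(BJ)/def2-SVP in the gas phase, for geometries and harmonic frequencies too; both reaction energies are differences between the reactant and the product, each at its lowest located minimum, product side less reactant side.

The electronic reaction energy of this step, -26.8 kcal/mol, becomes -27.5 kcal/mol with zero-point energy: the correction amounts to -0.7 kcal/mol.

Every vibration keeps some energy even at absolute zero, its zero-point energy; the number of molecules stays the same, so no free motion is traded for vibration: the correction comes from vibrations that have grown stiffer or softer.

Over all 14,077 computed steps in which one molecule becomes another, whatever their class, none larger than 26 non-hydrogen atoms, the median of the corrections is 0.0 kcal/mol and four in five fall between -0.9 kcal/mol and +1.8 kcal/mol; so a step of no known class is estimated by its electronic reaction energy unchanged, with 1.8 kcal/mol as the margin.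

Set apart as this class, 319 counted steps show a median correction of -0.5 kcal/mol, with -0.9 kcal/mol to -0.2 kcal/mol for four in five; this step's own correction lies inside that range.

With the class known, take 0.5 kcal/mol off a further step's electronic reaction energy to get the one with zero-point energy, with a margin of 0.4 kcal/mol (how far that range reaches from its median); both margins are on the correction between the two kinds of energy, neither on the level's own error.

Here the rule by the count of molecules leaves -26.8 kcal/mol as it stands, and the calculation gives -27.5 kcal/mol: a gap of 0.7 kcal/mol, inside that rule's margin of 1.8 kcal/mol.

With the class known, -26.8 kcal/mol less 0.5 kcal/mol comes to -27.3 kcal/mol, which leaves 0.2 kcal/mol to the computed -27.5 kcal/mol, inside the class's margin of 0.4 kcal/mol; on this step the class's rule is the closer of the two.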